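How high is the barrier of the step below, and what does its transition state look like?

The forecaster saw the structures, the bonds that change, the level of theory, the medium and what was asked. It saw no number of the calculation. Drawn with atom labels, the step is `CO[C:9](=O)[C@@:1]1(C)[CH:5]=[CH:4][C:7](OC(C)=O)=[CH:3]1>>CO[C:9](=O)[C@H:3]1[C:1](C)=[CH:5][CH:4]=[C:7]1OC(C)=O`. The step drawn here, read from left to right, is a [1,5]-sigmatropic shift of an acyl group around a cyclopentadiene ring.

The ring of the reactant holds five carbon atoms. In the reactant, C1 has four carbon neighbours: C3, C5, the methyl carbon and the ester carbon C9. C5 is double-bonded to C4, and C3 is double-bonded to C7. C7 carries the acetoxy group, and C3 carries one hydrogen. Of the bonds drawn, C9-C3 forms and C9-C1 breaks. Around the ring, C1-C5 and C7-C4 each rise to a double bond, while C3-C7 and C4-C5 each drop to a single bond. In the product, C3 bears the hydrogen and the ester group, and C1 is an alkene carbon that keeps its methyl group.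

The forecaster reasoned that a migrating carbon would move most easily with a low-lying empty orbital able to hold three-centre bonding. It reasoned that the carbonyl carbon C9 would offer such an orbital. The forecaster pictured the ester group bridging C1 and C3 with the bond order shared between both partners. The barrier should therefore lie far below that of a plain alkyl migration. The forecaster reasoned that the acetoxy oxygen on C7 would raise the electron density at C3. That effect should lower the barrier slightly.

For the transition state, the forecaster expected a near-symmetric bridge with C9 roughly equidistant from C1 and C3. Both partial bonds should be stretched, and the breaking bond C9-C1 should be a little shorter than the forming bond C9-C3. The forecaster argued that moving the ester group from a quaternary carbon to a carbon bearing hydrogen should leave the step close to thermoneutral or slightly downhill. It concluded that the transition state should sit centrally along the path.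

The energies come next. What follows is electronic energy at ωB97M-V/def2-TZVP on geometries from B3LYP-D3(BJ)/def2-SVP in the gas phase wherever nothing else is named, with each barrier counted from the reactant at its lowest located minimum. For the climb out of the reactant, the calculation gives a 31.6 kcal/mol barrier in electronic energy above the reactant at its lowest located minimum at ωB97M-V/def2-TZVP//B3LYP-D3(BJ)/def2-SVP in the gas phase. The blind forecast of 27.0 kcal/mol for the barrier in electronic energy above the reactant at its lowest located minimum at ωB97M-V/def2-TZVP//B3LYP-D3(BJ)/def2-SVP in the gas phase was 4.6 kcal/mol too low. The step as a whole carries a reaction energy of -3.2 kcal/mol in electronic energy between the separate, relaxed molecules of the two sides at ωB97M-V/def2-TZVP//B3LYP-D3(BJ)/def2-SVP in the gas phase.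

The geometry of the bridge is the second part of the answer. The breaking bond starts with a C9-C1 distance of 1.53 Å at the reactant end of the path, and the optimised structure has a C9-C1 distance of 1.87 Å at the transition state. The forecast of 2.15 Å for C9-C1 was 0.28 Å too long. The forming bond ends with a C9-C3 distance of 1.52 Å at the product end of the path, and the computed saddle structure has a C9-C3 distance of 1.85 Å at the transition state. The forecast of 2.22 Å for C9-C3 was 0.37 Å too long.

The last part of the answer concerns the position of the transition state on the path. By bond order is meant the Wiberg bond order in the IAO basis, by charge the IAO charge, at B3LYP-D3(BJ)/def2-SVP. The two bonds to C9 show a C9-C3 bond order of 0.45 at the transition state and a C9-C1 bond order of 0.45. The ring bonds that end up double show a C1-C5 bond order of 1.30 and a C7-C4 bond order of 1.37. The other two ring bonds show a C3-C7 bond order of 1.30 and a C4-C5 bond order of 1.47. C9-C3 stands at 47% of its change in bond order, while C9-C1 stands at 52% of its change in bond order. The two forming and breaking bonds have made 50% of their change in bond order on average, and the calculation adds a synchronicity of 0.96 at the transition state. Along the path C9-C1 and C9-C3 change together, and along the path the bonds change in one stage. At the transition state, C9-C1 and C9-C3 are about equally far along. The blind forecast that the transition state would be central holds: the saddle point is central.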